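Start with what stands around the reacting atoms in this reaction: `COC(OC)[CH2:6][C:7](=O)[N:9]=[N+:5]=[N-:4]>>COC(OC)[CH2:6][N:9]=[C:7]=O.[N:5]#[N:4]`. The step drawn here, read from left to right, is a Curtius rearrangement.

What do you see on the left? One molecule, `COC([CH2:6][C:7](=O)[N:9]=[N+:5]=[N-:4])OC`, an acyl azide. Read it from the acetal end. An acetal carbon carries two methoxy groups and one hydrogen, and that carbon is attached to C6, a methylene carbon with two hydrogens. C6 is bonded to C7, the carbonyl carbon, and C7 bears a double bond to its oxygen. The third neighbour of C7 is N9, the inner nitrogen of the azide group. That group is a chain of three nitrogens, N9, N5 and N4, joined by two double bonds as drawn, with a formal plus charge on N5 and a formal minus charge on N4.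

Which bonds must change? Compare the two sides as drawn. C6 is attached to C7 on the left and to N9 on the right, so C6-C7 breaks and C6-N9 forms. N9-N5 breaks as well, and that divides the chain of nitrogens. You now have two broken bonds and one new bond. Two further bonds change their order: C7-N9, a single bond as drawn on the left, rises to a double bond, and N5-N4 rises to a triple bond.

What do you hold on the right? Two molecules, `COC([CH2:6][N:9]=[C:7]=O)OC` and `[N:5]#[N:4]`. The new group in the larger one is an isocyanate: C6 now bears N9, and C7 now bears two double bonds, one to N9 and one to its oxygen. N5 and N4 make up dinitrogen. The acetal carbon and its two methoxy groups are the same on both sides.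

In this class one molecule passes through the saddle point; level, geometries and harmonic frequencies: B3LYP-D3(BJ)/def2-SVP; an ideal gas, 298.15 K, 1 atm; barriers count from the reactant at its lowest located minimum. From electronic to Gibbs free energy a barrier adds three changes: zero-point energy, thermal enthalpy, and entropy times minus the temperature. In electronic energy 35.9 kcal/mol, in free energy 32.5 kcal/mol: this reaction's correction comes to -3.4 kcal/mol. One molecule keeps its translation and nearly all its rotation: the entropy term alone comes to -0.9 kcal/mol. Four in five of 220 counted reactions of the class show a correction from -4.9 kcal/mol to -3.1 kcal/mol, median -3.6 kcal/mol; here it lies inside that range. A margin of 1.3 kcal/mol around the electronic barrier less 3.6 kcal/mol took in at least four in five of these reactions: keep it for a further reaction. 35.9 kcal/mol less 3.6 kcal/mol leaves 32.3 kcal/mol; computed: 32.5 kcal/mol; the gap, 0.2 kcal/mol, lies inside the margin. B3LYP-D3(BJ)/def2-SVP puts this step's electronic barrier too high: on the same geometries ωB97M-V/def2-TZVP gives 27.6 kcal/mol.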